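`C[N:6]=[N+:3]=[N-:7].CC(=O)c1ccc([C:1]#[CH:4])cc1`

We have two bonds to make, N6-C1 and N7-C4, and we write them into the whole step: `C[N:6]=[N+:3]=[N-:7].CC(=O)c1ccc([C:1]#[CH:4])cc1>>CC(=O)c1ccc(-[c:1]2[n:6](C)[n:3][n:7][cH:4]2)cc1`. Nothing has to break outright. N6-N3 and N3-N7 stay in place as bonds, and so does C1-C4, though each is drawn differently on the two sides. As drawn, from left to right, this step is a 1,3-dipolar cycloaddition of an azide to an alkyne.

Let us read the structures slowly. N6 carries the methyl group, and N7 is the open end of the nitrogen chain. C1 carries the benzene ring with its acetyl group, and C4 carries the hydrogen. Joining N6 to C1 and N7 to C4 closes a ring of five atoms: C1, N6, N3, N7 and C4.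

Between the two sides lies a saddle point, where these five reacting atoms form a ring. We locate it, and the minima on both sides, at B3LYP-D3(BJ)/def2-SVP. Every other level we use is a single point on those geometries. Now our questions. How high does the saddle point stand at the level of those geometries? What do the other two levels give for it? How far apart do the numbers lie?

One convention goes on the board before any energy: unless the sentence names something else, read every energy as electronic energy at B3LYP-D3(BJ)/def2-SVP in the gas phase and every barrier as measured from the separated molecules. We begin with the level that supplied the geometries, where the calculation finds a barrier of 13.1 kcal/mol at B3LYP-D3(BJ)/def2-SVP in the gas phase, in electronic energy, above the separated molecules. Next on the board we write a barrier of 15.9 kcal/mol at PBE0-D3(BJ)/def2-TZVP//B3LYP-D3(BJ)/def2-SVP in the gas phase, in electronic energy, above the separated molecules. The third entry in our column is a barrier of 20.8 kcal/mol at ωB97X-D/def2-TZVP//B3LYP-D3(BJ)/def2-SVP in the gas phase, in electronic energy, above the separated molecules.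

Now we turn to the product side and keep the same order of levels. Our starting entry is a -74.0 kcal/mol reaction energy at B3LYP-D3(BJ)/def2-SVP in the gas phase, in electronic energy, between the separate, relaxed molecules of the two sides. Beneath it we write a -77.3 kcal/mol reaction energy at PBE0-D3(BJ)/def2-TZVP//B3LYP-D3(BJ)/def2-SVP in the gas phase, in electronic energy, between the separate, relaxed molecules of the two sides. The column closes with a -73.4 kcal/mol reaction energy at ωB97X-D/def2-TZVP//B3LYP-D3(BJ)/def2-SVP in the gas phase, in electronic energy, between the separate, relaxed molecules of the two sides.

Back to the saddle point, where we set each single-point barrier beside the barrier at the level of the geometries. We take the two levels in the order we used for the column. From B3LYP-D3(BJ)/def2-SVP to PBE0-D3(BJ)/def2-TZVP//B3LYP-D3(BJ)/def2-SVP the barrier, counted from the separated molecules, rises by 2.8 kcal/mol; both barriers are in electronic energy in the gas phase. For the remaining level, from B3LYP-D3(BJ)/def2-SVP to ωB97X-D/def2-TZVP//B3LYP-D3(BJ)/def2-SVP the barrier, counted from the separated molecules, rises by 7.7 kcal/mol; both barriers are in electronic energy in the gas phase.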